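`Clc1cccc([N:9]=[N+:5]=[N-:2])c1.O=C(C(F)(F)F)[CH:1]=[CH2:3]`

How high is the barrier for each of four related additions to one alkene, and which other quantity changes along with it from member to member?

The one position that varies is the group on N9, and four groups are tried there: 3-chlorophenyl, 3-cyanophenyl, 2-chlorophenyl and pentafluorophenyl. The other reactant is the same throughout. The 3-chlorophenyl member, as drawn, is `Clc1cccc([N:9]=[N+:5]=[N-:2])c1.O=C(C(F)(F)F)[CH:1]=[CH2:3]>>O=C(C(F)(F)F)[C@@H:1]1[N:2]=[N:5][N:9](c2cccc(Cl)c2)[CH2:3]1`. Its reactants are `[N-]=[N+]=Nc1cccc(Cl)c1` and `C=CC(=O)C(F)(F)F`.

In every member the three-nitrogen chain N9, N5, N2 meets the carbon-carbon double bond C3-C1. C3 is the methylene end of that double bond, and C1 is the end that bears a carbonyl group carrying a trifluoromethyl group. Two bonds form: N9-C3 is a new bond, and N2-C1 is a new bond. C3-C1 drops to a single bond, and N9-N5 drops to a single bond. N5 is the central nitrogen and forms no new bond to carbon, and the drawn product keeps a double bond between N5 and N2. That product is a ring of five atoms, N9, N5, N2, C1 and C3, with the aryl group on N9 and the carbonyl group on C1. At the transition state the reacting atoms form a ring of five atoms in all four members.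

The varied group therefore stands directly on a reacting atom, N9, the nitrogen that takes up the bond to C3. The substituents on the aryl ring are bonded to no reacting atom, and as drawn the members fall into two pairs. In `[N-:2]=[N+:5]=[N:9]c1cccc(Cl)c1` and `N#Cc1cccc([N:9]=[N+:5]=[N-:2])c1` one substituent, a chlorine or a cyano group, stands on a ring carbon with one ring atom between it and the carbon bonded to N9. In `[N-:2]=[N+:5]=[N:9]c1ccccc1Cl` a chlorine stands on the ring carbon directly beside the carbon bonded to N9. In `[N-]=[N+]=Nc1c(F)c(F)c(F)c(F)c1F` fluorine stands on all five remaining ring carbons, both neighbours of that carbon included.

Energies are needed now. Here the level is ωB97M-V/def2-TZVP//B3LYP-D3(BJ)/def2-SVP in the gas phase, energies are told in electronic energy and a barrier is measured from the separated molecules, save where something else is named.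

How high is each barrier, and do the two pairs stay together? In rising order of the barrier in electronic energy above the separated molecules at ωB97M-V/def2-TZVP//B3LYP-D3(BJ)/def2-SVP in the gas phase: the 2-chlorophenyl member, 11.8 kcal/mol; the pentafluorophenyl member, 13.3 kcal/mol; the 3-chlorophenyl member, 14.5 kcal/mol, and the 3-cyanophenyl member, 15.1 kcal/mol, about the same. Across the four members the calculation gives a range of 3.3 kcal/mol between the lowest and the highest value of the barrier in electronic energy above the separated molecules at ωB97M-V/def2-TZVP//B3LYP-D3(BJ)/def2-SVP in the gas phase in the series. The energies of the geometry step give a second spread, a range of 2.0 kcal/mol between the lowest and the highest value of the barrier in electronic energy above the separated molecules at B3LYP-D3(BJ)/def2-SVP in the gas phase in the series.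

Which other quantity changes from member to member? The reaction energy is the one to ask about at the outset, the energy between the two reactants and the ring. In rising order of the reaction energy in electronic energy between the separate, relaxed molecules of the two sides at ωB97M-V/def2-TZVP//B3LYP-D3(BJ)/def2-SVP in the gas phase: the 2-chlorophenyl member, -28.0 kcal/mol, and the 3-cyanophenyl member, -27.1 kcal/mol, and the 3-chlorophenyl member, -27.0 kcal/mol, about the same; the pentafluorophenyl member, -25.7 kcal/mol.

The next quantity is a distance. Which of the two new bonds is the shorter at the transition state? Take the pair with a group beside the carbon bonded to N9. N9-C3 at the transition state of the 2-chlorophenyl member, 1.98 Å, is shorter than N2-C1, 2.27 Å, and N9-C3 at the transition state of the pentafluorophenyl member, 2.01 Å, is shorter than N2-C1, 2.25 Å. Then take the pair with one ring atom in between. N9-C3 at the transition state of the 3-chlorophenyl member, 2.00 Å, is shorter than N2-C1, 2.28 Å, and N9-C3 at the transition state of the 3-cyanophenyl member, 2.02 Å, is shorter than N2-C1, 2.27 Å.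

Bond orders come next. The bond orders are of Wiberg's kind, in the IAO basis, at B3LYP-D3(BJ)/def2-SVP. On that scale, how far has each new bond come? As for the place of the saddle point on the path, the transition state is early in all four members. The pair with a group beside the carbon bonded to N9 comes up again. N9-C3 has covered 45% of the way to its product bond order at the transition state of the 2-chlorophenyl member, and N2-C1 has covered 31% of the way to its product bond order. N9-C3 has covered 42% of the way to its product bond order at the transition state of the pentafluorophenyl member, and N2-C1 has covered 31% of the way to its product bond order. The pair with one ring atom in between closes the comparison. N9-C3 has covered 43% of the way to its product bond order at the transition state of the 3-chlorophenyl member, and N2-C1 has covered 30% of the way to its product bond order. N9-C3 has covered 42% of the way to its product bond order at the transition state of the 3-cyanophenyl member, and N2-C1 has covered 30% of the way to its product bond order.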